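Bonds to make in `C=C/[CH:9]=[N+:7](/C)[O-:1].N#C[C:8](C#N)=[CH2:3]>>C=C[C@@H:9]1[N:7](C)[O:1][CH2:3][C:8]1(C#N)C#N`: C9-C8 and O1-C3. As drawn, from left to right, this step is a 1,3-dipolar cycloaddition of a nitrone to an alkene. Now the partners, atom by atom. The nitrone is an open chain with C9, N7 and O1 in a row. C9 carries one hydrogen and a vinyl group, and a drawn double bond joins it to N7. N7 carries a methyl group and the formal positive charge. O1 sits on N7 through a single bond and carries the formal negative charge. In the alkene, a double bond joins C3 and C8. C3 is a methylene end with two hydrogens, and C8 carries two cyano groups.

The partners join end to end. C9 of the nitrone bonds to C8, the carbon with the two cyano groups, and O1 bonds to C3, the methylene end. C9-N7 drops to a single bond, and C8-C3 drops to a single bond. N7-O1 is drawn as a single bond on both sides of the arrow. The vinyl group and the two cyano groups are drawn the same on both sides as well.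

New in the product is a five-membered ring of C9, N7, O1, C3 and C8, and the formal charges are gone. C8 now has four carbon neighbours. N7 is a neutral ring nitrogen that keeps its methyl group. C9 bears hydrogen, the vinyl group, N7 and C8, and it is drawn as a stereocentre of defined configuration.

On geometries from B3LYP-D3(BJ)/def2-SVP throughout: electronic energies in the gas phase, with barriers from the complex of the two partners. From the separated molecules this step's barrier at B3LYP-D3(BJ)/def2-SVP reads -4.1 kcal/mol: the minus sign means that the saddle point lies below them; they first bind to a complex 12.9 kcal/mol below them, and from that complex the barriers here are counted. The depth of the complex is no sharp number here: in a double-zeta basis close partners borrow each other's basis functions, and that lowers both the complex and the transition state by a few kcal/mol against the separated molecules. At B3LYP-D3(BJ)/def2-SVP this step's barrier is 8.8 kcal/mol, at ωB97M-V/def2-TZVP 8.5 kcal/mol: a move by -0.3 kcal/mol. The 386 steps of its class computed alike show +2.8 kcal/mol in the median for that change, eight of ten between +1.4 kcal/mol and +4.1 kcal/mol: this step lies under the lower end of that span. In eight of ten or more of these steps the class's median, added to the barrier at B3LYP-D3(BJ)/def2-SVP, gave the barrier at ωB97M-V/def2-TZVP to within 1.4 kcal/mol: on a next step of the class computed alike allow for that much. This step's own sum, 11.6 kcal/mol, misses its barrier at ωB97M-V/def2-TZVP by 3.1 kcal/mol: more than the allowance; without the median added the miss is 0.3 kcal/mol; this step is itself among the 386 steps counted.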